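Bonds to make and break in `C[C:9](N)([OH:6])[CH2:8][C:2](O)=[O:1]>>C[C:9](N)=[O:6].O[C:2]([OH:1])=[CH2:8]`: O1-H6 forms, while O6-H6 and C9-C8 break. The class of this step gathers steps that start from one molecule, drawn from two public data sets and recomputed at one level, in each of which, as here, a hydrogen-oxygen bond forms, a carbon-carbon bond breaks, a hydrogen-oxygen bond breaks, a carbon-carbon single bond becomes a double bond, a carbon-oxygen single bond becomes a double bond and a carbon-oxygen double bond becomes a single bond. The sorting looks at the changing bonds and at which of them share an atom, at nothing beyond in the molecule; the members hold up to 10 non-hydrogen atoms.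

The reactant `C[C:9](N)([OH:6])[CH2:8][C:2](=[O:1])O` is a carboxylic acid whose four-carbon chain runs from a methyl group through C9 and the methylene carbon C8 to the acid carbon C2. C9 bears the methyl group, an amino group and the hydroxyl group O6-H6, and it is bonded to C8. C8 carries two hydrogens. C2 bears the carbonyl oxygen O1 and a second hydroxyl group. Counted along the bonds, O6 and O1 are joined through C9, C8 and C2, and H6 is the one hydrogen that changes its oxygen. Loss of the link between C9 and C8 leaves two carbons on each side. C9-O6 rises to a double bond, C8-C2 rises to a double bond, and C2-O1 drops to a single bond. At the saddle point the reacting atoms O1, C2, C8, C9, O6 and H6 form a ring of six atoms. One molecule gives two. The amide `C[C:9](N)=[O:6]` has C9 as its carbonyl carbon, with O6 as the carbonyl oxygen. In the enediol `[CH2:8]=[C:2](O)[OH:1]`, C8 is a methylene end double-bonded to C2, and C2 bears two hydroxyl groups, one of them O1-H6.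

B3LYP-D3(BJ)/def2-SVP, gas phase, for energies, geometries and harmonic frequencies alike; in this class one molecule passes through the saddle point, and both barriers count from the minimum at the reactant end of the path. The zero-point energy is the vibrational energy left at absolute zero; the saddle point's share less the starting point's is added to the electronic barrier. This step's barrier is 25.8 kcal/mol in electronic energy and 22.0 kcal/mol with zero-point energy: a correction of -3.8 kcal/mol. -3.7 kcal/mol is the median correction over 31 of the class's steps, and -4.4 kcal/mol to -2.2 kcal/mol holds four in five of them; the step told here lies inside that range. For a further step of the class: its electronic barrier less 3.7 kcal/mol, margin 1.5 kcal/mol: enough in at least four of five counted steps. What the median correction gives here, 22.1 kcal/mol, misses the computed 22.0 kcal/mol by 0.1 kcal/mol: inside the margin.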